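`c1ccc([N-:6][N+:1]#[CH:8])cc1.Fc1cc(F)cc([C:9]#[N:7])c1`

Study notes, for later me. Bonds to make: C8-N7 and N6-C9, in `c1ccc([N-:6][N+:1]#[CH:8])cc1.Fc1cc(F)cc([C:9]#[N:7])c1>>Fc1cc(F)cc(-[c:9]2[n:6](-c3ccccc3)[n:1][cH:8][n:7]2)c1`. No bond has to break.

Reading the left side, `[CH:8]#[N+:1][N-:6]c1ccccc1` has a chain of three atoms, N6, N1 and C8. N6 carries the phenyl ring and the formal negative charge, N1 the formal positive charge, and C8 a hydrogen and a triple bond to N1. The other molecule, `[N:7]#[C:9]c1cc(F)cc(F)c1`, has a cyano group, C9 triple-bonded to N7, attached to a ring with two fluorines. So each end of the chain has a partner atom: C8 goes to N7 and N6 goes to C9.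

On the right, in `Fc1cc(F)cc(-[c:9]2[n:7][cH:8][n:1][n:6]2-c2ccccc2)c1`, the atoms C9, N6, N1, C8 and N7 make up a ring of five atoms as drawn. C9 holds the fluorinated ring, N6 keeps the phenyl ring, C8 keeps its hydrogen, and neither N1 nor N7 carries anything outside the ring. Both formal charges are gone on that side. C8-N1 and N7-C9, triple on the left, are ring bonds on the right.

The step drawn here, read from left to right, is a 1,3-dipolar cycloaddition of a nitrile imine to a cyano group.

Conventions for everything below: the level is B3LYP-D3(BJ)/def2-SVP in the gas phase, the energies are given in electronic energy and a barrier is counted from the complex of the two partners, unless something else is named; the bond orders are of Wiberg's kind, in the IAO basis.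

Where on the path does the transition state lie? The transition state comes at 26% of the stretch of the path in which the bonds change. The atoms to keep an eye on at that point are C8 and N7 on one side, N6 and C9 on the other: at 26% of the stretch of the path in which the bonds change, the electronic energy at B3LYP-D3(BJ)/def2-SVP in the gas phase is 13.9 kcal/mol above the complex of the two partners, with C8-N7 at 2.06 Å (bond order 0.31), N6-C9 at 2.39 Å (0.16).

How high is the climb? Computed, it comes out as a 13.9 kcal/mol barrier in electronic energy above the complex of the two partners at B3LYP-D3(BJ)/def2-SVP in the gas phase, and beside it stands a 15.9 kcal/mol barrier in electronic energy above the complex of the two partners at ωB97M-V/def2-TZVP//B3LYP-D3(BJ)/def2-SVP in the gas phase.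

Is this transition state early or late? Early or late is judged here by the bond orders: on average the two forming bonds have come 18% of their way at the transition state (early under 40%, late over 60%), which makes it early; the place on the way, in per cent of the stretch, is a second measure.

Next, the timing of the two new bonds, C8-N7 and N6-C9. Do they change together or one after the other? Along the path N6-C9 lags behind C8-N7. In numbers, C8-N7 reaches half of its change at 44% of the stretch of the path in which the bonds change, while N6-C9 reaches half of its change at 67% of that stretch. The path has a single stage.

Back to C8, N7, N6 and C9 for a second look: at 99% of the stretch of the path in which the bonds change, the electronic energy at B3LYP-D3(BJ)/def2-SVP in the gas phase is 53.2 kcal/mol below the complex of the two partners, with C8-N7 at 1.37 Å (bond order 1.27), N6-C9 at 1.44 Å (1.16).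

At 99% of that stretch the path is not yet at its end: the energy there lies 16.4 kcal/mol above the minimum at the product end of the path. The calculation gives a reaction energy that comes to -69.6 kcal/mol in electronic energy between the minima at the two ends of the path at B3LYP-D3(BJ)/def2-SVP in the gas phase.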